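I start with what is drawn. The reactant is `C[C:5](=O)[CH2:7]/[C:9](N)=[CH:6]/N`. C5 is a carbonyl carbon carrying a methyl group. C7 is the methylene next to it. C9 bears an amino group and is double-bonded to C6, which bears the second amino group and one hydrogen. The product is `C[C:5](=O)[C@@:9]1(N)[C@H:6](N)[CH2:7]1`. There C9, C6 and C7 make a ring of three carbons, and the acetyl group sits on C9.

I list the changes. C7-C6 forms. C5-C9 forms. C7-C5 breaks. The double bond C9-C6 drops to a single bond. The reacting atoms C5, C7, C9 and C6 form a ring of four atoms at the transition state. So the acetyl carbon moves from the methylene to its neighbour, and the methylene closes onto the carbon beyond.

What would one expect from the structures alone? The forecaster reasoned that the two amino groups should let C9 attack the carbonyl carbon. It pictured a bridged arrangement in which C5 would be bonded to both C7 and C9. The forecaster concluded that C5-C9 should develop before C7-C5 lengthens. The forecaster thought that the ring closure would wait until the acyl group has moved, so that the path would run in two stages through one saddle point. The forecaster judged the product to be less stable than the open chain, so it expected a late transition state. For the barrier, the forecaster assumed a high intrinsic cost of an acyl shift on a neutral molecule, which the amino groups should soften.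

Now I walk the path. I fix my terms before I look: by bond order is meant the Wiberg bond order in the IAO basis. I also need a convention for energies: what follows is electronic energy at B3LYP-D3(BJ)/def2-SVP in the gas phase wherever nothing else is named, with each barrier counted from the minimum at the reactant end of the path.

I go to the top of the path and look at all three bonds around C5 and C7 there. In the calculation, 41% into the stretch of the path in which the bonds change, the electronic energy at B3LYP-D3(BJ)/def2-SVP in the gas phase stands at 66.7 kcal/mol above the minimum at the reactant end of the path; C7-C6 is 2.07 Å long (bond order 0.43), C5-C9 is 1.63 Å long (0.73), C7-C5 is 1.55 Å long (0.87). That point is the saddle. Where does it lie among the bond changes? The blind forecast that the transition state would be late does not hold: judged by how far the bond changes have come, the transition state is central.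

How high is it? The path's own level yields a barrier of 66.7 kcal/mol in electronic energy above the minimum at the reactant end of the path at B3LYP-D3(BJ)/def2-SVP in the gas phase. A single point on the same geometry puts beside it a barrier of 65.4 kcal/mol in electronic energy above the minimum at the reactant end of the path at ωB97M-V/def2-TZVP//B3LYP-D3(BJ)/def2-SVP in the gas phase. As to the height, the blind forecast of 45.0 kcal/mol for the barrier in electronic energy above the minimum at the reactant end of the path at B3LYP-D3(BJ)/def2-SVP in the gas phase came out 21.7 kcal/mol too low.

Next question: which of the two bonds at C5 moves when? I check each midpoint. For the new bond at the acetyl carbon, C5-C9 is half changed at 23% of the stretch of the path in which the bonds change. For the old one, C7-C5 is half changed at 80% of that stretch. On the sequence at C5: the blind forecast that C5-C9 would change before C7-C5 along the path holds: along the path C7-C5 lags behind C5-C9.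

The ring closure remains. I ask where it falls between those two. The computed path says that C7-C6 is half changed at 45% of the stretch of the path in which the bonds change. Does that split the path into separate parts? The blind forecast that the path would run in two stages does not hold: along the path the bonds change in one stage.

I finish at the product end of the stretch. What to look at there is the three-carbon ring and what remains between C7 and C5. At this end, 100% into the stretch of the path in which the bonds change, the electronic energy at B3LYP-D3(BJ)/def2-SVP in the gas phase stands at 40.1 kcal/mol above the minimum at the reactant end of the path; C7-C6 is 1.49 Å long (bond order 0.98), C5-C9 is 1.47 Å long (1.02), C7-C5 is 2.19 Å long (0.21).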